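`c1cc2n[n:8][c:7](-[c:5]3[c:6](ccc[cH:1]3)[O:9]C)[n:3]2[n:4]c1NC1CC1`

The molecule consists of a methoxy-bearing benzene ring and a fused bicycle, in which a five-membered triazole ring shares an edge with a six-membered pyridazine ring. A single bond, C5-C7, joins the benzene ring to the triazole portion, and a cyclopropylamino group sits on the pyridazine ring, on the carbon bonded to N4. `c1cc2n[n:8][c:7](-[c:5]3[c:6](ccc[cH:1]3)[O:9]C)[n:3]2[n:4]c1NC1CC1` The moving part is C5-C7. What happens here is the passage of two linked aromatic rings through one plane. Of the four atoms beside the axis, C6 bears a methoxy group, C1 bears a hydrogen, N3 belongs to a fused ring and N8 is bare. Behind both geometries and energies stands a neural network potential, OrbMol v2.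

Working from the drawing alone, the forecaster judged that the five-membered ring splayed its neighbours outward, which made crowding at C5-C7 milder than in a biaryl of two six-membered rings and pointed to a moderate twist and a low barrier. In the flat form, O9 sat beside the lone pair of N8 with no hydrogen between them, and the forecaster counted this contact as mainly lone-pair repulsion with some steric compression, partly relieved by opening angles. On the other side, H1 reached past the bridgehead N3 toward the lone pair of N4, a weakly attractive contact that favoured flatness. Conjugation between the rings helped in the same direction, although the electron-poor bicycle stood to gain little from it. Weighing these, the forecaster let the repulsion at O9 and N8 tip the rings out of plane, while the conjugation and the contact at H1 held the twist moderate. This crossing seemed the easier of the two flat passages, as the opposite one would press oxygen against the N4 side. The methoxy group could stay in plane, pointing away from the bond, and was taken to add little strain, which led the forecaster to commit to a small barrier.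

The calculated path leads from the starting minimum over a saddle point to a final minimum of the same drawing. The geometry comes first. At the outset the angle between the two ring planes is about 50°, at the top 1°, at the finish about 50°. For the twist at the start the guess came to 40°, about 10° too narrow. At the top C6 faces N8 and C1 faces N3. The dihedral angle C6-C5-C7-N3 is -179° at the top. C5-C7 is 1.47 Å at all three points. The angle C1-C5-C7 runs from 120° at the outset to 121° at the top and to 120° at the finish. Each side of the axis has its own contact. Where C6 passes N8, the nearest approach is O9···N8 at 2.64 Å. Where C1 passes N3, the nearest approach is H1···N4 at 2.14 Å. The energies follow. Gas-phase electronic energy is meant, counted from the starting minimum. The rotation requires a climb of 2.6 kcal/mol to the saddle point. The path started from a single initial conformer. On the barrier the forecaster named 3.0 kcal/mol, which is 0.4 kcal/mol too high. The potential approximates ωB97M-V with def2-TZVPD. End minus start comes to 0.2 kcal/mol, and the two count as level. The passage with C6 facing N3 was not computed.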